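One bond has to be made and two have to be broken in `Fc1c(F)c(F)c([C@@H:6]2O[CH2:1][CH:2]=[CH:4]2)c(F)c1F>>Fc1c(F)c(F)c(-[c:6]2o[cH:1][cH:2][cH:4]2)c(F)c1F.[H][H]`.

H6-H1 forms. H6-C6 breaks. C1-H1 breaks.

As drawn, from left to right, this step is a loss of dihydrogen from a five-membered ring (a 1,4-elimination across the ring).

What is the reactant? It is a dihydrofuran ring carrying a pentafluorophenyl group. The ring has five members: C6, the ring oxygen, C1, C2 and C4. The oxygen is bonded to both C6 and C1. C2 and C4 share the one carbon-carbon double bond of the ring, and single bonds join C4 to C6 and C2 to C1.

What are the products? One is a furan with the pentafluorophenyl group on C6. The other is dihydrogen, made of H6 and H1.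

Which hydrogens leave? H6 is the sole hydrogen on C6. H1 is one of the two hydrogens on C1, and the other one stays on C1 in the furan. The hydrogens on C2 and C4 stay where they are.

What becomes of the ring bonds? C6-C4 rises to a double bond. C2-C1 rises to a double bond. C4-C2 drops to a single bond. The ring keeps its five atoms, and the oxygen stays bonded to C6 and C1 on both sides of the equation.

What do the reacting atoms bear? C6 carries the ring oxygen, C4 and the pentafluorophenyl group besides H6, and it is a stereocentre as drawn; the furan has none. C1 carries the ring oxygen, C2 and its second hydrogen besides H1. The two carbons that give up hydrogen therefore both stand next to the oxygen, and they differ in one group: an aryl group on C6, a hydrogen on C1. C2 and C4 each carry one hydrogen and no other substituent.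

What does the aryl group bear? Fluorine stands on all five of its free ring positions, including both positions next to the carbon bonded to C6. That ring and its five fluorines appear unchanged on both sides of the equation.

At B3LYP-D3(BJ)/def2-SVP in the gas phase: electronic energies, counted from the minimum at the reactant end of the path; a bond's progress is the share made of its change in Wiberg bond order between the path's two ends.

The barrier comes to 51.6 kcal/mol, the reaction energy to +8.6 kcal/mol.

The saddle point has H6-H1 at 1.07 Å (bond order 0.40), H6-C6 at 1.51 Å (bond order 0.45) and C1-H1 at 1.47 Å (bond order 0.49).

At the saddle point the three forming and breaking bonds have come 46% of their way on the mean; its class, 128 steps computed alike, has a median of 47%, with eight of ten from 45% to 55%: this step lies at the lower edge of that span, within a point of its end.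

Halved at the median of their reaction energies, +10.1 kcal/mol, these steps show a median of 45% at the saddle points of the less uphill half and of 48% in the other half: in this class the bonds have come less far at the saddle points of the less uphill steps; this step is of the less uphill half.

From class to class: of the 87 classes computed alike, the third whose median reaction energies are the most downhill (-107.9 kcal/mol to -31.5 kcal/mol) has its classes' saddle points at a median of 27%, the middle third 39%, the third at the uphill end (-9.5 kcal/mol to +39.7 kcal/mol) 51%; this step's class, at +10.1 kcal/mol, is of the last third; for related steps textbooks know this direction, the more downhill the earlier the saddle point, as the Hammond postulate.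

A next step of this step's class has 8 points to allow for around the class's median: eight of ten or more of its steps keep within that; less far the less uphill that next step is.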